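`O=c1o[cH:3][cH:7][cH:8][cH:4]1.N#CC[CH:1]=[CH2:2]`

C4-C1 and C3-C2 are the two bonds to be made in `O=c1o[cH:3][cH:7][cH:8][cH:4]1.N#CC[CH:1]=[CH2:2]>>N#CC[C@H:1]1[C@@H:4]2C(=O)O[C@@H:3]([CH:7]=[CH:8]2)[CH2:2]1`, and no bond is drawn as breaking. C4 is the ring carbon next to the carbonyl carbon of `O=c1[cH:4][cH:8][cH:7][cH:3]o1`, and C3 is the ring carbon next to the ring oxygen. In `[CH2:2]=[CH:1]CC#N`, C1 carries the cyanomethyl group and C2 is the methylene end. Read with alternating double bonds, the pyrone ring has its carbon-carbon double bonds at C7-C3 and C4-C8. C7-C3 drops to a single bond, C4-C8 drops to a single bond, C1-C2 drops to a single bond, and C8-C7 rises to a double bond. A two-carbon bridge, C1 and C2, then spans C3 and C4 of the six-membered ring.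

As drawn, from left to right, this step is a Diels-Alder reaction of a 2-pyrone with an alkene.

Where do the structures come from? The saddle point and the minima on both sides were optimised at B3LYP-D3(BJ)/def2-SVP, and every other level here is a single point on those geometries. That leaves two open questions: how high is the barrier at each level, and how much energy does the step release at each?

Start with the level of the geometries. Unless the sentence names something else, read every energy as electronic energy at B3LYP-D3(BJ)/def2-SVP in the gas phase and every barrier as measured from the separated molecules. To reach the saddle point, the two molecules have to pay a barrier that comes to 15.8 kcal/mol in electronic energy above the separated molecules at B3LYP-D3(BJ)/def2-SVP in the gas phase. Carried through to the bicyclic product, the step comes out with a reaction energy of -26.7 kcal/mol in electronic energy between the separate, relaxed molecules of the two sides at B3LYP-D3(BJ)/def2-SVP in the gas phase.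

What does PBE0-D3(BJ)/def2-SVP give on the same structures? The basis set stays and the functional changes. For the saddle point, the calculation arrives at a barrier that comes to 13.0 kcal/mol in electronic energy above the separated molecules at PBE0-D3(BJ)/def2-SVP//B3LYP-D3(BJ)/def2-SVP in the gas phase. For the two sides of the step, the single points yield a reaction energy of -36.9 kcal/mol in electronic energy between the separate, relaxed molecules of the two sides at PBE0-D3(BJ)/def2-SVP//B3LYP-D3(BJ)/def2-SVP in the gas phase. In electronic energy in the gas phase, the change from B3LYP-D3(BJ)/def2-SVP to PBE0-D3(BJ)/def2-SVP//B3LYP-D3(BJ)/def2-SVP lowers the barrier, counted from the separated molecules, by 2.8 kcal/mol.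

And ωB97X-D/6-311+G(d,p), which brings another functional and another basis set at once? Here the saddle point carries a barrier that comes to 20.6 kcal/mol in electronic energy above the separated molecules at ωB97X-D/6-311+G(d,p)//B3LYP-D3(BJ)/def2-SVP in the gas phase. Between the two sides lies a reaction energy of -30.8 kcal/mol in electronic energy between the separate, relaxed molecules of the two sides at ωB97X-D/6-311+G(d,p)//B3LYP-D3(BJ)/def2-SVP in the gas phase. In electronic energy in the gas phase, the change from B3LYP-D3(BJ)/def2-SVP to ωB97X-D/6-311+G(d,p)//B3LYP-D3(BJ)/def2-SVP raises the barrier, counted from the separated molecules, by 4.8 kcal/mol.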